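I start where the forecaster started, with the drawing: `CO[C:5](=[CH2:9])/[CH:1]=[CH:4]/COC/[CH:2]=[CH:6]/F>>CO[C:5]1=[CH:1][C@H:4]2COC[C@@H:2]2[C@@H:6](F)[CH2:9]1`.

The step drawn here, read from left to right, is an intramolecular Diels-Alder reaction.

I read the atoms one at a time. C9, C5, C1 and C4 make up the four-carbon chain with its two double bonds. C5 carries the methoxy group. C2 and C6 make up the other reacting double bond, and C6 carries the fluorine. A carbon, an oxygen and a carbon link C4 to C2. Two bonds form: C9-C6 and C4-C2. C5-C1 rises to a double bond. C9-C5 and C1-C4 each drop to a single bond. C6-C2 drops to a single bond as well. The product as drawn holds a five-membered ring with one oxygen in it, fused to a six-membered ring. This path has a trans ring fusion.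

Now the forecast, step by step. The forecaster judged the methoxy chain electron rich. It judged the fluorine-bearing double bond an unactivated partner. The forecaster reasoned that this pair would give no strong charge transfer. It reasoned that the tether would hold C4 and C2 close. It expected C4-C2 to be the shorter forming bond at the saddle point and C9-C6 the longer one. It reasoned that the unactivated partner and the trans fusion would each add to the barrier. It pictured both forming bonds still long at the saddle point. It pictured the chain only partly distorted toward the product. It concluded that the transition state would be central.

I turn to the calculation and take the forming bonds one at a time. The saddle point has C9-C6 at 2.25 Å at the transition state. The forecast of 2.35 Å for C9-C6 turned out 0.10 Å too long, which counts as a hit. On the tether side, the optimised structure has C4-C2 at 2.20 Å. The forecast of 2.15 Å for C4-C2 turned out 0.05 Å too short, which counts as a hit. I put the two side by side. C4-C2 at the transition state, 2.20 Å, is shorter than C9-C6, 2.25 Å. For scale, I set beside them C9-C6 at 1.53 Å at the product end of the path and C4-C2 at 1.53 Å.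

Distances alone leave a question open. How far have the bonds come? I need a yardstick. By bond order is meant the Wiberg bond order in the IAO basis, by charge the IAO charge, at B3LYP-D3(BJ)/def2-SVP. The new bonds stand as C9-C6 with a bond order of 0.36 at the transition state and C4-C2 with a bond order of 0.33. Now the old bonds of the chain. I read C5-C1 with a bond order of 1.30, C9-C5 with a bond order of 1.44 and C1-C4 with a bond order of 1.51. The fluorine-bearing bond comes next, C6-C2 with a bond order of 1.48. Back to the new bonds, as a share of their whole change. C9-C6 has made 36% of its change in bond order, and C4-C2 has made 34% of its change in bond order. At the transition state, C9-C6 and C4-C2 are about equally far along. Along the path C9-C6 and C4-C2 change together. The path has a single stage. The two forming bonds have made 35% of their change in bond order on average at the transition state. The blind forecast that the transition state would be central does not hold: the saddle point is early.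

That leaves the energies. Unless something else is named, barriers are counted from the minimum at the reactant end of the path and given in electronic energy, in the gas phase, at ωB97M-V/def2-TZVP//B3LYP-D3(BJ)/def2-SVP. For the whole step, the calculation gives a -37.0 kcal/mol reaction energy at ωB97M-V/def2-TZVP//B3LYP-D3(BJ)/def2-SVP in the gas phase, in electronic energy, between the minima at the two ends of the path.

Does the surrounding medium matter for the climb? I try a polar case. Going from the gas phase to the SMD (solvation model based on density) continuum model of acetonitrile at B3LYP-D3(BJ)/def2-SVP, in electronic energy, moves the barrier, counted from the reactant at its lowest located minimum, by 0.9 kcal/mol: the two values count as about the same. I try a nonpolar case. Going from the gas phase to the SMD (solvation model based on density) continuum model of toluene at B3LYP-D3(BJ)/def2-SVP, in electronic energy, moves the barrier, counted from the reactant at its lowest located minimum, by 0.4 kcal/mol: the two values count as about the same.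

One question remains. How high is the barrier itself? Keeping the structures of the saddle point and of the minima on both sides as B3LYP-D3(BJ)/def2-SVP gave them, the barrier in electronic energy above the minimum at the reactant end of the path in the gas phase is 24.9 kcal/mol at B3LYP-D3(BJ)/def2-SVP, 28.0 kcal/mol at M06-2X/6-31G(d), 25.0 kcal/mol at PBE0-D3(BJ)/def2-TZVP, 32.4 kcal/mol at ωB97X-D/def2-TZVP and 30.7 kcal/mol at ωB97M-V/def2-TZVP. The blind forecast of 28.0 kcal/mol for the barrier in electronic energy above the minimum at the reactant end of the path at ωB97M-V/def2-TZVP//B3LYP-D3(BJ)/def2-SVP in the gas phase turned out 2.7 kcal/mol too low.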